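The step to read is `Cl[C:1](/[CH:4]=[CH:3]/CCC[CH:9]=[CH2:7])=[CH2:8]>>Cl[C:1]1=[CH:4][C@H:3]2CCC[C@@H:9]2[CH2:7][CH2:8]1`. On the left, a chlorine atom sits on C1, and C1 also carries the methylene end C8. C4 and C3 each bear one hydrogen, and C3 holds a chain of three methylene groups that runs to C9. C9 bears one hydrogen and the second methylene end, C7.

Which bonds must form? The right side shows C3-C9 and C8-C7 as new bonds, so two bonds form. C4-C1 rises to a double bond, and C3-C4, C1-C8 and C9-C7 each drop to a single bond. In the product a six-membered ring runs through C1, C4, C3, C9, C7 and C8, and a five-membered ring holds C3, C9 and the three methylene groups. The chlorine atom stays on C1. The step drawn here, read from left to right, is an intramolecular Diels-Alder reaction.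

Where was the saddle point found? The saddle point and the minima on both sides were optimised at B3LYP-D3(BJ)/def2-SVP, and at the saddle point the ring fusion is trans. Every other level here is a single point on those geometries.

What does going to each of the other levels do to the barrier? The setting, unless another is named: electronic energy, B3LYP-D3(BJ)/def2-SVP, the gas phase, with a barrier measured from the reactant at its lowest located minimum. A first level changes the basis set alone. From B3LYP-D3(BJ)/def2-SVP to B3LYP-D3(BJ)/6-31G(d)//B3LYP-D3(BJ)/def2-SVP the barrier, counted from the reactant at its lowest located minimum, falls by 1.1 kcal/mol; both barriers are in electronic energy in the gas phase. The next level changes both the functional and the basis set. From B3LYP-D3(BJ)/def2-SVP to PBE0-D3(BJ)/def2-TZVP//B3LYP-D3(BJ)/def2-SVP the barrier, counted from the reactant at its lowest located minimum, falls by 1.1 kcal/mol; both barriers are in electronic energy in the gas phase. The third level keeps the basis set of the geometry's own level and changes the functional. From B3LYP-D3(BJ)/def2-SVP to ωB97X-D/def2-SVP//B3LYP-D3(BJ)/def2-SVP the barrier, counted from the reactant at its lowest located minimum, rises by 3.2 kcal/mol; both barriers are in electronic energy in the gas phase.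

With the shifts settled, how high does the barrier stand at each level? In the calculation, with the saddle point and the minima on both sides kept as optimised at B3LYP-D3(BJ)/def2-SVP, the barrier in electronic energy above the reactant at its lowest located minimum in the gas phase comes to 23.7 kcal/mol at B3LYP-D3(BJ)/def2-SVP, 22.6 kcal/mol at B3LYP-D3(BJ)/6-31G(d), 22.6 kcal/mol at PBE0-D3(BJ)/def2-TZVP and 26.9 kcal/mol at ωB97X-D/def2-SVP.

One question remains: what energy separates the two ends of the path? The geometry's own level comes first, with a reaction energy that comes to -33.7 kcal/mol in electronic energy between the reactant and the product, each at its lowest located minimum at B3LYP-D3(BJ)/def2-SVP in the gas phase. Next stands a reaction energy that comes to -34.6 kcal/mol in electronic energy between the reactant and the product, each at its lowest located minimum at B3LYP-D3(BJ)/6-31G(d)//B3LYP-D3(BJ)/def2-SVP in the gas phase. Then comes a reaction energy that comes to -39.9 kcal/mol in electronic energy between the reactant and the product, each at its lowest located minimum at PBE0-D3(BJ)/def2-TZVP//B3LYP-D3(BJ)/def2-SVP in the gas phase. The list closes with a reaction energy that comes to -42.1 kcal/mol in electronic energy between the reactant and the product, each at its lowest located minimum at ωB97X-D/def2-SVP//B3LYP-D3(BJ)/def2-SVP in the gas phase.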